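In `CS[C:1](=[S:8])[O:2][C@@H:5](C)[CH2:9]C#N>>CS[C:1]([SH:8])=[O:2].C/[CH:5]=[CH:9]/C#N`, one bond has to be made, H9-S8, and two have to be broken, H9-C9 and C5-O2. The step drawn here, read from left to right, is a Chugaev elimination. The reactant `CS[C:1](=[S:8])[O:2][C@@H:5](C)[CH2:9]C#N` is a single neutral molecule that holds all the reacting atoms. C1 is the carbon of a dithiocarbonate group: it bears a methylsulfanyl group, a double bond to the sulfur S8 and a single bond to the oxygen O2. O2 links C1 to C5, a stereocentre that bears a methyl group and one hydrogen and is bonded to C9. C9 is a methylene carbon that bears the cyano group, one further hydrogen and H9. S8 and C9 are separated by C1, O2 and C5, and H9 passes from C9 to S8. Three further bonds change their order: C9-C5 rises to a double bond, O2-C1 rises to a double bond and C1-S8 drops to a single bond. At the saddle point, H9, S8, C1, O2, C5 and C9 form a ring of six atoms. The step gives two molecules. In `CS[C:1](=[O:2])[SH:8]`, C1 bears a carbonyl oxygen and the methylsulfanyl group, and S8 carries a hydrogen. In `C/[CH:5]=[CH:9]/C#N`, a new alkene unit joins C5, with its methyl group and one hydrogen, to C9, with its cyano group and one hydrogen; the methyl and cyano groups are trans as drawn, and C5 is no longer a stereocentre. Both barriers are electronic energies in the gas phase, counted from the reactant at its lowest located minimum, on geometries from B3LYP-D3(BJ)/def2-SVP. -1.8 kcal/mol: by so much this step's barrier moves from M06-2X/def2-TZVP, 43.9 kcal/mol, to ωB97M-V/def2-TZVP, 42.1 kcal/mol. Its class, 105 steps computed alike, has a median of -1.6 kcal/mol for that change, with eight of ten from -2.0 kcal/mol to -1.1 kcal/mol: this step lies inside that span. A next step of this class computed alike: its barrier at M06-2X/def2-TZVP plus the class's median, give or take 0.5 kcal/mol, is what to expect at ωB97M-V/def2-TZVP: it held in eight of ten or more of these steps. This step's own sum, 42.3 kcal/mol, misses its barrier at ωB97M-V/def2-TZVP by 0.2 kcal/mol: within the allowance; without the median added the miss is 1.8 kcal/mol; this step is itself among the 105 steps counted.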